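The bonds to be made in `C/[N+:8]([CH2-:9])=[CH:1]/C#N.CC(C)(C)[CH:5]=[CH2:6]>>CC(C)(C)[C@H:5]1[C@@H:1](C#N)[N:8](C)[CH2:9][CH2:6]1` are C1-C5 and C9-C6, both of them between two carbon atoms. As drawn, from left to right, this step is a 1,3-dipolar cycloaddition of an azomethine ylide to an alkene. The ylide is a chain of three atoms: C1, N8 and C9. Its middle atom, N8, carries a methyl group and a positive formal charge, and it stands in a double bond to C1. C1 bears one hydrogen and a cyano group. C9, at the other end of the chain, is a methylene end with a negative formal charge, joined to N8 by a bond drawn as single. The alkene has one substituent: C5 bears one hydrogen and a tert-butyl group, and C6 is a methylene end. The pairing as drawn joins the two ends of the chain to the two ends of the alkene: C1, with its cyano group, bonds to C5, with its tert-butyl group, and the methylene end C9 bonds to the methylene end C6. Two bonds form, and none breaks. C5-C6 drops to a single bond. The nitrogen-carbon double bond of the ylide also ends as a single bond, and the drawn product carries neither formal charge. That product has a new saturated five-membered ring of N8, C1, C5, C6 and C9, with the cyano and tert-butyl groups on neighbouring ring atoms, each of which is now a stereocentre. The saddle point of this step has the exo shape. Both barriers are electronic energies in the gas phase, counted from the complex of the two partners, on geometries from B3LYP-D3(BJ)/def2-SVP. The two molecules first bind to a complex that lies 6.3 kcal/mol below them at B3LYP-D3(BJ)/def2-SVP; from the separated molecules the saddle point stands at 1.9 kcal/mol: the barriers here count from the complex, where the climb starts. Keep basis-set superposition in mind: with a double-zeta basis, partners that sit close use each other's basis functions, so the complex and the saddle point both come out a few kcal/mol too low relative to the separated molecules. 8.2 kcal/mol at B3LYP-D3(BJ)/def2-SVP, 10.8 kcal/mol at ωB97M-V/def2-TZVP: this step's barrier moves by +2.6 kcal/mol between the two. Over 308 steps of the class, computed alike, that change has a median of +1.5 kcal/mol; its middle eight tenths run from +0.4 kcal/mol to +2.5 kcal/mol: this step lies over the upper end of that span. The barrier at B3LYP-D3(BJ)/def2-SVP with the class's median added came within 1.1 kcal/mol of the barrier at ωB97M-V/def2-TZVP in eight of ten or more of these steps: allow for as much on a next step of the class. For this step the sum is 9.7 kcal/mol and the barrier at ωB97M-V/def2-TZVP 10.8 kcal/mol: 1.1 kcal/mol apart, within the allowance; that allowance is the span's longer side: a step can lie beyond the nearer end of the span and within the allowance; without the median added the miss is 2.6 kcal/mol; this step is itself among the 308 steps counted.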